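The forecaster could see the two drawn molecules, the list of bonds that change, and the level and medium asked for; it could see no energy, no distance and no bond order from the calculation. The structures themselves say a good deal. Partner A is `[CH:8]#[N+:4][NH-:2]`, which bears N2, N4 and C8, and partner B is `C[C:3]#[C:5]C=O`, which bears C3 and C5. Partner A is a chain of three heavy atoms, with a hydrogen on the carbon end C8 and a hydrogen on the nitrogen end N2, and formal charges on N4 and N2. Partner B is an alkyne in which C3 bears a methyl group and C5 bears a formyl group. C8-C3 forms and N2-C5 forms, so a ring closes, and the product `Cc1cn[nH]c1C=O` is a ring of five atoms with the methyl and formyl groups on neighbouring carbons.

From these structures the forecaster reasoned that the carbon end of the three-atom chain should be its more nucleophilic terminus. It reasoned that the formyl group should polarise the alkyne, so that the carbon remote from the carbonyl would be the electrophilic site. The contact between these two carbons was therefore expected to be the shorter of the two at the transition state. The contact from the nitrogen end was expected to be the longer one, since the forecaster thought this end less nucleophilic. For the barrier the forecaster argued that an alkyne carrying a formyl group and a small reaction partner should react easily, and that a linear alkyne should cost little to distort. It expected a strongly exothermic reaction, so the transition state should lie early on the path.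

Geometry comes before energy. In the optimised saddle point the reacting atoms form a ring of five atoms, and the carbon-carbon contact appears as C8-C3 at 2.21 Å at the transition state. The forecast of 2.15 Å for C8-C3 was 0.06 Å too short, which counts as a hit. The carbon-nitrogen contact in the same structure appears as N2-C5 at 2.58 Å. On this distance, the forecast of 2.40 Å for N2-C5 was 0.18 Å too short. For scale, the finished ring has C8-C3 at 1.42 Å at the product end of the path and N2-C5 at 1.37 Å.

How far have the bonds come at the saddle point? Here bond orders are Wiberg bond orders in the IAO basis and charges are IAO charges, at B3LYP-D3(BJ)/def2-SVP. By this count C8-C3 stands at 21% of its change in bond order at the transition state, and N2-C5 stands at 11% of its change in bond order. The alkyne bond keeps a C3-C5 bond order of 2.49. As a mean, the two forming bonds have made 16% of their change in bond order on average. Concerning the place of the saddle point on the path, the blind forecast that the transition state would be early holds: the transition state is early.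

The frontier orbitals and the charge flow between the partners come next. In the orbital energies, the gap from the HOMO of partner A to the LUMO of partner B at B3LYP-D3(BJ)/def2-SVP, 4.7 eV, is smaller than the gap from the HOMO of partner B to the LUMO of partner A at B3LYP-D3(BJ)/def2-SVP, 6.7 eV. At the saddle point partner A has given up 0.12 e of charge at the transition state. As for the course of the path, the path runs in one stage.

The energies remain. By convention, barriers are counted from the complex of the two partners; unless something else is named they are given in electronic energy, in the gas phase, at ωB97M-V/def2-TZVP//B3LYP-D3(BJ)/def2-SVP. Between its two ends the path has a reaction energy of -106.8 kcal/mol in electronic energy between the minima at the two ends of the path at ωB97M-V/def2-TZVP//B3LYP-D3(BJ)/def2-SVP in the gas phase. A continuum changes the climb: going from the gas phase to the SMD (solvation model based on density) continuum model of toluene at B3LYP-D3(BJ)/def2-SVP, in electronic energy, lowers the barrier, counted from the complex of the two partners, by 1.7 kcal/mol. Likewise, going from the gas phase to the SMD (solvation model based on density) continuum model of acetonitrile at B3LYP-D3(BJ)/def2-SVP, in electronic energy, lowers the barrier, counted from the complex of the two partners, by 3.0 kcal/mol. The calculation finds a barrier in electronic energy above the complex of the two partners at ωB97M-V/def2-TZVP//B3LYP-D3(BJ)/def2-SVP in the gas phase that comes to 13.3 kcal/mol. The blind forecast of 9.0 kcal/mol for the barrier in electronic energy above the complex of the two partners at ωB97M-V/def2-TZVP//B3LYP-D3(BJ)/def2-SVP in the gas phase was 4.3 kcal/mol too low.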